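Which bonds have to be made and broken in `CC(=O)[N-:8]/[N+:3](C)=[N:4]/C.CO[C:2]#[CH:5]>>CO[C:2]1=[CH:5][N:4](C)[N:3](C)[N:8]1C(C)=O`? Two bonds form, N4-C5 and N8-C2, and you can find both by comparing the labels on the two sides of the arrow. What breaks? No bond disappears outright. N4-N3 is drawn as a double bond on the left and drops to a single bond on the right, and C5-C2 is drawn as a triple bond and drops to a double bond. N3-N8 is drawn single on both sides.

Now take each reactant in turn. The left one is an open chain of three nitrogens, N8, N3 and N4. N8 carries the acetyl group and the formal negative charge. N3 is the middle atom, with a methyl group and the formal positive charge. N4 carries the other methyl group. The right one is an alkyne, with a methoxy group on C2 and a hydrogen on C5.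

Which chain end meets which alkyne carbon? The labels tell you: N4, the end with the methyl group, bonds to C5, the carbon with the hydrogen, and N8, the end with the acetyl group, bonds to C2, the carbon with the methoxy group. Both ends of the chain bond to the alkyne, so the chain closes into a ring. Count the atoms of the product ring: N8, N3, N4, C5 and C2, five in all. In the product the two carbons are joined by a double bond, and the three nitrogens stand in a row, each with its own substituent and with no formal charge left. At the saddle point of this step the reacting atoms form a ring of five atoms. What does it cost to reach that saddle point?

Energies are electronic, at B3LYP-D3(BJ)/def2-SVP; the barrier is counted from the complex of the two partners; each number in a solvent rests on single points at the gas-phase geometries and is set against the gas phase; 0.5 kcal/mol or less counts as about the same. For this step the calculation gives a barrier of 16.9 kcal/mol in the gas phase. Acetonitrile lowers the barrier by 0.6 kcal/mol in the conductor-like model and lowers it by 0.8 kcal/mol in SMD. Toluene lowers the barrier by 0.3 kcal/mol in the conductor-like model and lowers it by 0.5 kcal/mol in SMD: both count as about the same as in the gas phase. Between the two solvents in the conductor-like model the barrier differs by 0.3 kcal/mol, which counts as about the same. Charges are IAO charges. The labelled atoms are N8, N3 and N4 of the nitrogen chain and C2 and C5 of the alkyne, and at them N4-C5 and N8-C2 form, N4-N3 drops to a single bond and C5-C2 drops to a double bond. Signs aside, the labelled atoms bear 0.22 e less charge at the transition state than at the reactant end of the path. Of every 100 steps computed alike whose labelled atoms bear over 0.10 e less charge, signs aside, at the transition state, acetonitrile in the conductor-like model lowers the barrier in 31, leaves it about the same in 36 and raises it in 33: this step is one of the 31 with the lower barrier; in SMD acetonitrile lowers this step's barrier.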